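Start at the dimethylpyrimidine end of `C1([C@H](c2ccccc2)CCN2C[C@@H]3CN(C[C@@H]3C2)C(c2c(ncnc2C)C)=O)[CH2:7][N:4]([CH2:2]1)[C:6](=[O:5])[CH:3]1CCC[CH2:1]1`. The source of geometries and energies is OrbMol v2, which is a neural network potential. The pyrimidine carbon between the methyl-bearing carbons holds a carbonyl, and that carbonyl acylates one nitrogen of a fused pair of pyrrolidine rings. The other nitrogen of that bicycle carries an ethylene link to a methine, and this methine bears a phenyl ring and an azetidine, joined through the azetidine carbon opposite its nitrogen. That nitrogen is N4, where our walk ends. Its ring methylenes are C2 and C7, and its remaining bond goes to the carbonyl carbon C6. C6 holds O5 and the cyclopentane methine C3, and C1 is a ring methylene of the cyclopentane, bonded to C3. What happens here is a rotation around the bond from carbon to nitrogen in a tertiary amide. The azetidine methylenes stand on the nitrogen end of this bond, with O5 and C3 on the carbon end.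

The drawing leaves several things open. Which methylene lies beside O5 at each end of the turn? What happens to N4 at the top of the path? Does the carbonyl stay as it is? Does the cyclopentane stay put, or does it swing as well? What does the passage cost, and do the two ends sit level?

Take the ends first. C7 and C2 trade places: C7 is on the side of O5 in the form it leaves, C2 in the form it reaches. In the form it leaves the dihedral angle O5-C6-N4-C2 is about -160°, at the saddle point 51°, in the form it reaches about 15°. The dihedral angle O5-C6-N4-C7 moves from about -15° through -52° at the saddle to about 155°. At the transition state C7 and C2 straddle the carbonyl plane and lean toward O5.

Now the bonds. C6-N4 passes from 1.36 Å in the form it leaves to 1.44 Å at the saddle and to 1.35 Å in the form it reaches. The potential approximates ωB97M-V/def2-TZVPD. C6-O5 stands at 1.20 Å in the transition state, against 1.22 Å in the form it leaves and 1.22 Å in the form it reaches. The total of the bond angles around N4 reads about 320° at the saddle point, against 353° in the form it leaves and 352° in the form it reaches.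

On the cyclopentane side, the picture is this. C6-C3 goes from 1.52 Å through 1.51 Å in the transition state to 1.52 Å. The torsion N4-C6-C3-C1 is about 70° in the form it leaves, 63° in the transition state and about 130° in the form it reaches, and a turn about C6-C3 comes with the motion.

Last, the energies. Counting starts at the first minimum, in gas-phase electronic energy. The turn costs a 15.4 kcal/mol barrier. One initial conformer underlies the barrier. The end lies at 0.7 kcal/mol against the start, which counts as level. Just one of the two paths over the top was computed.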